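Draw the chloro member, `CN1[CH2:5][C:9](Cl)=[C:1](C)[CH2:6]1>>Cn1[cH:5][c:9](Cl)[c:1](C)[cH:6]1.[H][H]`, and look at what stands around the two ring carbons that lose hydrogen. The ring has five atoms. A nitrogen with a methyl group sits between C6 and C5, and each of those carbons carries two hydrogens in the starting material. Across from the nitrogen lies the double bond C1-C9. C1 bears a methyl group and stands next to C6, while C9 bears the group we change and stands next to C5. The C6-H6 and H5-C5 bonds break and H5-H6 forms. Dihydrogen leaves and the ring ends up as `Cc1cn(C)cc1Cl`.

The change is a swap on C9: the chloro compound `C[C:1]1=[C:9](Cl)[CH2:5]N(C)[CH2:6]1` against the isopropyl compound `C[C:1]1=[C:9](C(C)C)[CH2:5]N(C)[CH2:6]1`, whose ring product is `C[c:1]1[cH:6]n(C)[cH:5][c:9]1C(C)C`. C9 carries no hydrogen to lose, so the group sits next to a reacting carbon and not on one.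

From the structures alone, one would expect the group on C9 to act through the C1-C9 double bond. The forecaster reasoned that chlorine would pull electron density out of that bond. The forecaster thought that the loosening carbon-hydrogen bonds would then feed electrons into an acceptor orbital made ready by the chlorine. The forecaster pictured the isopropyl group as a weak donor that would work against this. The forecaster expected the chloro member to have the lower barrier, and it guessed how wide the gap would be.

Before any energy appears, read every energy as electronic energy at ωB97M-V/def2-TZVP on geometries from B3LYP-D3(BJ)/def2-SVP in the gas phase unless the sentence names something else, and every barrier as measured from the reactant at its lowest located minimum. The blind forecast that the chloro member would have the lower barrier does not hold: the barrier in electronic energy above the reactant at its lowest located minimum at ωB97M-V/def2-TZVP//B3LYP-D3(BJ)/def2-SVP in the gas phase for the chloro member, 50.2 kcal/mol, is higher than that for the isopropyl member, 48.9 kcal/mol. On the width of the gap, the blind forecast of 1.5 kcal/mol for the gap by which the chloro member would lie below the other, both barriers taken in electronic energy above the reactant at its lowest located minimum at ωB97M-V/def2-TZVP//B3LYP-D3(BJ)/def2-SVP in the gas phase, came out 2.8 kcal/mol too large. Taken member against member, the barrier in electronic energy above the reactant at its lowest located minimum at ωB97M-V/def2-TZVP//B3LYP-D3(BJ)/def2-SVP in the gas phase of the chloro member lies 1.3 kcal/mol above that of the isopropyl member.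

Now to the transition states, where by bond order is meant the Wiberg bond order in the IAO basis, at B3LYP-D3(BJ)/def2-SVP. C5 is the reacting carbon beside C9, and the bond to ask about now is H5-C5, with C6-H6 across the nitrogen as its partner. The chloro member comes up for inspection here. H5-C5 at the transition state of the chloro member, 1.51 Å, and C6-H6, 1.51 Å, are about the same. At the transition state of the chloro member, C6-H6 and H5-C5 are about equally far along.

The isopropyl member gets the same two questions. H5-C5 at the transition state of the isopropyl member, 1.51 Å, and C6-H6, 1.51 Å, are about the same. At the transition state of the isopropyl member, H5-C5 and C6-H6 are about equally far along.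

Next, the place of the saddle point on the path. The transition state is central in both members. Setting the two structures side by side, the two members are about the same in the H5-H6 distance, the H5-C5 distance, the C6-H6 distance, the mean share of their change in bond order that the three forming and breaking bonds have made and the synchronicity, all at the transition state.

At the end of the step, with dihydrogen and the ring product apart, the reaction energy in electronic energy between the separate, relaxed molecules of the two sides at ωB97M-V/def2-TZVP//B3LYP-D3(BJ)/def2-SVP in the gas phase for the chloro member, 9.8 kcal/mol, is higher than that for the isopropyl member, 8.7 kcal/mol.

For a second look at the barriers, the barrier in electronic energy above the reactant at its lowest located minimum at B3LYP-D3(BJ)/def2-SVP in the gas phase for the isopropyl member, 46.3 kcal/mol, is lower than that for the chloro member, 47.8 kcal/mol.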